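The cyanomethyl member is drawn as `C[N+:9](=[CH2:7])[N-:4]C(=O)C(F)(F)F.N#CC[C:1]#[CH:6]>>C[N:9]1[CH2:7][C:1](CC#N)=[CH:6][N:4]1C(=O)C(F)(F)F`, and the dimethoxymethyl member as `C[N+:9](=[CH2:7])[N-:4]C(=O)C(F)(F)F.COC(OC)[C:1]#[CH:6]>>COC(OC)[C:1]1=[CH:6][N:4](C(=O)C(F)(F)F)[N:9](C)[CH2:7]1`. The two reactions drawn here belong to one class: read from left to right, each is a 1,3-dipolar cycloaddition of an azomethine imine to an alkyne. The single change between the two structures lies in the group on C1 of the alkyne: the cyanomethyl member has a methylene carbon bearing a cyano group there, and the dimethoxymethyl member has one carbon bearing a hydrogen and two methoxy groups. C1 gains a bond in the reaction, which places the changed group directly on a reacting atom. Each alkyne is terminal: C1 is its inner carbon, and C6 carries the terminal hydrogen. The other molecule is identical in both members. Its C7 is a methylene end, doubly bonded to N9, which bears a methyl group and a formal positive charge; N9 is also bonded to N4, which bears a formal negative charge and a trifluoroacetyl group. In both members, C7-C1 forms and N4-C6 forms. No bond breaks outright: C7-N9 drops to a single bond, and C1-C6 goes from a triple to a double bond. Each product is a five-membered ring of two adjacent nitrogen atoms and three carbon atoms, with no formal charges. Its ring double bond carries the changed group at one end and a hydrogen at the other, and the methyl and trifluoroacetyl groups stand on the two nitrogen atoms. Which barrier is the lower is said only for gaps over 1.0 kcal/mol; a barrier means, for both members, the height above the separated molecules; all barriers here come from one level, B3LYP-D3(BJ)/def2-SVP, in the gas phase; both kinds of energy are computed on one set of geometries, optimised at B3LYP-D3(BJ)/def2-SVP, with the harmonic frequencies from there; a free energy here means 298.15 K and an ideal gas at 1 atm for every molecule; at the saddle point the two molecules move as one: of two molecules' translation and rotation only one molecule's is left, and the free energy counts that loss where the electronic energy does not. The cyanomethyl member's barrier stands at 5.4 kcal/mol and the dimethoxymethyl member's at 3.0 kcal/mol in electronic energy; between the two lies a gap of 2.4 kcal/mol, the dimethoxymethyl member being the lower. For the cyanomethyl member the barrier in free energy is 19.3 kcal/mol, for the dimethoxymethyl member it is 17.0 kcal/mol: the two lie 2.3 kcal/mol apart, and the dimethoxymethyl member has the lower barrier. The cyanomethyl member's barrier moves by +13.9 kcal/mol from electronic energy to free energy, the dimethoxymethyl member's by +14.0 kcal/mol: the gap (the dimethoxymethyl member's barrier less the cyanomethyl member's) goes from -2.4 kcal/mol to -2.3 kcal/mol and so moves by 0.1 kcal/mol. With 147 pairs of 168 reactions of this class counted, a single barrier moves by a median of 13.7 kcal/mol, the gap of a pair by a median of 0.6 kcal/mol, signs left aside; eight of ten gaps stay within 1.0 kcal/mol; taken over the 103 pairs whose gap is called in electronic energy: the same order in free energy in 92, the other order in none, too close to call in 11; this pair is one of those counted. Where a further pair of the class comes in, the gap in free energy is usually found within 1.0 kcal/mol of the gap in electronic energy; against a gap's 0.6 kcal/mol, a barrier's own median move is 13.7 kcal/mol: twice as much or more; what is counted is what the change of the kind of energy does to a pair's gap, not the error of the harmonic treatment. Here the gap moves by 0.1 kcal/mol, which is within the allowance of 1.0 kcal/mol; the order of the two holds, with the dimethoxymethyl member the lower in electronic energy as in free energy.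

How often such an estimate holds was counted on some computed cases of the class; for further cases it may hold less often.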